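`Fc1cccc([C:3]2=[C:9](C(F)(F)F)[C@@H:1]3CC[C@H:7]2[C:8]3=[O:2])c1>>[O+:2]#[C-:8].Fc1cccc([C:3]2=[CH:7]CC[CH:1]=[C:9]2C(F)(F)F)c1`

`FC(F)(F)[C:9]1=[C:3](Oc2ccccc2)[C@@H:7]2CC[C@H:1]1[C:8]2=[O:2]>>[O+:2]#[C-:8].FC(F)(F)[C:9]1=[CH:1]CC[CH:7]=[C:3]1Oc1ccccc1`

Each of the two reactions drawn here, read from left to right, is a cheletropic loss of carbon monoxide from a cyclic ketone to a diene.

What stays the same in both reactions is the skeleton and the set of bonds that change. Each starting ketone is bicyclic: a six-membered ring of C1, C9, C3, C7 and two methylene carbons, with the carbonyl carbon C8 spanning C1 and C7 as a one-atom bridge. O2 is double-bonded to C8. C1 and C7 are the bridgeheads, each with one hydrogen. C3 and C9 are joined by the ring's double bond, and C9 carries a trifluoromethyl group in both reactions. C7-C8 and C1-C8 break, and no bond forms between atoms that were apart. C7-C3 rises to a double bond, C9-C1 rises to a double bond, C8-O2 rises to a triple bond, and C3-C9 drops to a single bond.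

The one group that is changed sits on C3. In the 3-fluorophenyl member, C3 is bonded directly to a carbon of a benzene ring, with fluorine at the meta position of that ring. In the phenoxy member, C3 is bonded to an oxygen that carries an unsubstituted phenyl ring. Either way the group stands on an atom of two changing bonds, C7-C3 and C3-C9, and next to C7, whose bond to C8 breaks. The products are carbon monoxide, from C8 and O2, and a cyclohexadiene that keeps the changed group on C3 and the trifluoromethyl group on C9.

A barrier means, for both members, the height above the reactant at its lowest located minimum; a gap is called only where it is larger than 1.0 kcal/mol; electronic energy and the gas phase apply to every barrier here; both levels use one set of geometries, optimised at B3LYP-D3(BJ)/def2-SVP.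

At B3LYP-D3(BJ)/def2-SVP the barrier is 35.4 kcal/mol for the 3-fluorophenyl member and 34.0 kcal/mol for the phenoxy member; the gap is 1.4 kcal/mol, and the lower barrier is the phenoxy member's.

The 3-fluorophenyl member comes to a barrier of 37.8 kcal/mol at ωB97M-V/def2-TZVP, the phenoxy member to one of 36.5 kcal/mol, a gap of 1.3 kcal/mol with the phenoxy member as the lower.

The barriers move by +2.4 kcal/mol for the 3-fluorophenyl member and by +2.5 kcal/mol for the phenoxy member between B3LYP-D3(BJ)/def2-SVP and ωB97M-V/def2-TZVP; the gap between the two, counted as the phenoxy member's barrier less the 3-fluorophenyl member's, changes from -1.4 kcal/mol to -1.3 kcal/mol, by 0.1 kcal/mol.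

For the 320 pairs counted in this class, which 264 reactions make up, a single barrier moves by a median of 2.5 kcal/mol, the gap of a pair by a median of 0.4 kcal/mol, signs left aside; eight of ten gaps stay within 0.8 kcal/mol; of the 131 pairs whose gap is called at B3LYP-D3(BJ)/def2-SVP, the order at ωB97M-V/def2-TZVP is the same in 107, the reverse in none and too close to call in 24; this pair is one of those counted.

With a further pair of the class in view, the estimate of the gap at ωB97M-V/def2-TZVP is the gap at B3LYP-D3(BJ)/def2-SVP, to within 0.8 kcal/mol in eight cases of ten; against a gap's 0.4 kcal/mol, a barrier's own median move is 2.5 kcal/mol: twice as much or more; these numbers leave aside how near either level comes to the truth.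

Worked on this pair: a move of 0.1 kcal/mol, within the allowance of 0.8 kcal/mol; the phenoxy member has the lower barrier at B3LYP-D3(BJ)/def2-SVP and at ωB97M-V/def2-TZVP alike: the order holds.

How often such an estimate holds was counted on some computed cases of the class; for further cases it may hold less often.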